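`C[C@@H:4]1[C:1](c2ccccc2F)=[CH:5][CH2:6][S:2]1(=O)=O`

I start with what is drawn. S2 carries two oxygens, each by a double bond. The ring has five atoms. C4 is bonded to S2 and bears a methyl group. C1 is next to C4 and bears a phenyl ring, with a fluorine beside the point of attachment. C5 is the other alkene carbon of the ring, with one hydrogen. C6 is a plain methylene, bonded to C5 and to S2. So S2 has two carbon neighbours, and they differ: C4 carries the methyl group, C6 carries none.

I write the reaction down: `C[C@@H:4]1[C:1](c2ccccc2F)=[CH:5][CH2:6][S:2]1(=O)=O>>C/[CH:4]=[C:1](/c1ccccc1F)[CH:5]=[CH2:6].O=[S:2]=O`. The step drawn here, read from left to right, is a cheletropic loss of sulfur dioxide from a 3-sulfolene to a diene.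

I read off the bonds. C4-S2 breaks. C6-S2 breaks. C4-C1 rises to a double bond. C5-C6 rises to a double bond. C1-C5 drops to a single bond. The sulfur leaves with both oxygens.

What would one expect from these structures alone? A blind forecaster reasoned that two strong carbon-sulfur bonds would have to weaken jointly before the diene and the sulfur dioxide paid anything back. It thought the aryl group on C1 and the methyl group on C4 would each shave a little off the barrier. It reasoned that the bond from S2 to the better stabilised carbon C4 should lengthen ahead of C6-S2. It judged that the step should be close to thermoneutral, so the transition state should sit near the middle of the path. It pictured one connected electron reorganisation with no intermediate, so the path should run in a single stage.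

Now I walk the path. Barriers are counted from the minimum at the reactant end of the path; unless something else is named they are given in electronic energy, in the gas phase, at B3LYP-D3(BJ)/def2-SVP. Charges are IAO charges and bond orders are Wiberg bond orders in the IAO basis.

I stop at S2 and its bonds to C4 and C6. At 50% of the stretch of the path in which the bonds change the electronic energy at B3LYP-D3(BJ)/def2-SVP in the gas phase is 22.7 kcal/mol above the minimum at the reactant end of the path, with C4-S2 at 2.20 Å (bond order 0.41), C6-S2 at 2.47 Å (0.27).

Where does the transition state lie? The transition state comes at 51% of the stretch of the path in which the bonds change.

How high is it? The climb comes out as a 22.6 kcal/mol barrier in electronic energy above the minimum at the reactant end of the path at B3LYP-D3(BJ)/def2-SVP in the gas phase. Beside that stands a 37.2 kcal/mol barrier in electronic energy above the minimum at the reactant end of the path at ωB97M-V/def2-TZVP//B3LYP-D3(BJ)/def2-SVP in the gas phase. The blind forecast of 31.0 kcal/mol for the barrier in electronic energy above the minimum at the reactant end of the path at B3LYP-D3(BJ)/def2-SVP in the gas phase lies 8.4 kcal/mol over the calculated value. For the place of the saddle point, the blind forecast that the transition state would be central holds: judged by how far the bond changes have come, the transition state is central.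

Do C4-S2 and C6-S2 change together or one after the other? At the transition state, C4-S2 is less advanced than C6-S2. C6-S2 is half changed at 40% of the stretch of the path in which the bonds change, and C4-S2 is half changed at 52% of that stretch. On the sequence, the blind forecast that C4-S2 would change before C6-S2 along the path has the numbers leaning against it: they put C6-S2 ahead, though not by enough on every measure for a firm call. The forecast that the path would run in one stage holds: along the path the bonds change in one stage.

I return to the bonds at S2. At 73% of the stretch of the path in which the bonds change the electronic energy at B3LYP-D3(BJ)/def2-SVP in the gas phase is 18.6 kcal/mol above the minimum at the reactant end of the path, with C4-S2 at 2.48 Å (bond order 0.19), C6-S2 at 2.72 Å (0.10). The point at 73% of that stretch is not the path's end: its energy stands 15.0 kcal/mol above the minimum at the product end of the path. The calculation gives a 3.6 kcal/mol reaction energy in electronic energy between the minima at the two ends of the path at B3LYP-D3(BJ)/def2-SVP in the gas phase. With the geometries unchanged, a better level, ωB97M-V/def2-TZVP, gives this step a reaction energy of +16.1 kcal/mol.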